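In `CC[C@H]1[C@@H](C=O)[C@:6]2(C)[N:1]=[N:4][C@H:2]1[N:9]=[N:7]2>>CC[C@H]1[C@@H](C=O)[C:6](C)=[N:1][N:4]=[CH:2]1.[N:9]#[N:7]`, the two carbons that lose a nitrogen partner carry different groups: C6 bears a methyl group and C2 a hydrogen. The ring carbon next to C6 bears a formyl group, and the ring carbon next to C2 bears an ethyl group. As drawn, from left to right, this step is a retro-Diels-Alder loss of dinitrogen from the bicyclic adduct of an azine and an alkene. The reactant `CC[C@@H]1[C@H:2]2[N:4]=[N:1][C@:6](C)([N:7]=[N:9]2)[C@@H]1C=O` has C6 and C2 as its bridgeheads, linked by three bridges of two atoms each. One bridge is the double-bonded pair N1 and N4, with N1 on C6 and N4 on C2. The second is the double-bonded pair N7 and N9, with N7 on C6 and N9 on C2. The third is the pair of carbons bearing the formyl and ethyl groups. The product side holds two molecules: the monocyclic `CC[C@@H]1[CH:2]=[N:4][N:1]=[C:6](C)[C@@H]1C=O`, a six-membered ring of C6, N1, N4, C2 and those two carbons, and dinitrogen `[N:9]#[N:7]`, made up of N7 and N9. The bonds C6-N7 and N9-C2 break, and no new connection between atoms appears on the product side. C6-N1 and C2-N4 each rise to a double bond, N4-N1 drops to a single bond, and N7-N9 rises to a triple bond. C6 and C2 are stereocentres in the reactant as drawn, and neither is one in the ring product. The two levels differ in how the energy is computed, not in the structures: the geometries are those of B3LYP-D3(BJ)/def2-SVP; each reaction energy is taken between the separate, relaxed molecules of the two sides; all energies are electronic energies in the gas phase. This step's reaction energy reads -34.0 kcal/mol at B3LYP-D3(BJ)/def2-SVP and -39.2 kcal/mol at B3LYP-D3(BJ)/def2-TZVP; that is a shift of -5.2 kcal/mol. In this class, with 538 steps counted, the same change of level shifts the reaction energy by -5.9 kcal/mol in the median, by -6.4 kcal/mol to -5.3 kcal/mol in eight of ten; this step is among those counted and lies over that span. As to a further step of the class, the estimate of the reaction energy at B3LYP-D3(BJ)/def2-TZVP is the value at B3LYP-D3(BJ)/def2-SVP less 5.9 kcal/mol, allowing 0.6 kcal/mol, as far as that span reaches from the median; what the margin covers is the shift's spread among the counted steps, not the error of either level. Applied to this step, the rule turns -34.0 kcal/mol into -39.9 kcal/mol (less 5.9 kcal/mol), against -39.2 kcal/mol at B3LYP-D3(BJ)/def2-TZVP; the difference, 0.7 kcal/mol, is outside the margin.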